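Student: In `C[CH2:8][O:1]N[N:9]=[O:6]>>C[CH2:8][N+:9](N[O-:1])=[O:6]`, what does the ethyl group do on its way from oxygen to nitrogen, and how high is the climb?

Start with what the drawing shows. In the reactant `C[CH2:8][O:1]N[N:9]=[O:6]` the methylene carbon C8 carries a methyl group and is bonded to the oxygen O1. O1 is bonded to an amine nitrogen, and that nitrogen is bonded to N9, which is double-bonded to the oxygen O6. In the product `C[CH2:8][N+:9](=[O:6])N[O-:1]` the same carbon sits on N9, which now has a formal positive charge, while O1 stays on the amine nitrogen with a formal negative charge. Two bonds matter on the drawing: C8-O1 breaks and C8-N9 forms. The ethyl group moves across the amine nitrogen from one neighbour to the other.

What would one expect from the structures alone? A forecaster reasoned that the migrating carbon would need partial bonds to both heteroatoms at once in a small cyclic arrangement. It reasoned that such a shift would not be helped by the orbitals, and that the carbon would take on cationic character between two negatively charged partners. The forecaster concluded that the barrier should therefore be large. The forecaster judged the charge-separated product to be roughly level with the reactant or somewhat above it, so the saddle point should lie near the middle of the path. It thought the bond to oxygen to be the weaker one, and it reasoned that the nitrogen end would accept the carbon only once it was partly released, so the breaking should run ahead of the forming. The forecaster pictured a single saddle with no intermediate basin, so the path should be one continuous stage.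

Now walk along the computed path. Two conventions are needed for this: what follows is electronic energy at B3LYP-D3(BJ)/def2-SVP in the gas phase wherever nothing else is named, with each barrier counted from the minimum at the reactant end of the path, and bond orders are Wiberg bond orders in the IAO basis.

Look at where C8 stands between its two partners near the reactant end: at 1% of the stretch of the path in which the bonds change the electronic energy at B3LYP-D3(BJ)/def2-SVP in the gas phase is 17.4 kcal/mol above the minimum at the reactant end of the path, with C8-N9 at 2.41 Å (bond order 0.03), C8-O1 at 1.59 Å (0.85).

The next thing to ask is where the top of the path lies. In the calculation, the transition state lies at 42% of the stretch of the path in which the bonds change. On its position, the blind forecast that the transition state would be central holds: judged by how far the bond changes have come, the transition state is central.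

Which of the two bonds has come further there? At that point C8-O1 is further along than C8-N9 at the transition state. Each bond has its own midpoint: C8-O1 reaches half of its change at 35% of the stretch of the path in which the bonds change, and C8-N9 reaches half of its change at 58% of that stretch. The sequence: the blind forecast that C8-O1 would change before C8-N9 along the path holds: along the path C8-O1 changes before C8-N9.

Then look at the same two distances near the product end, where at 99% of the stretch of the path in which the bonds change the electronic energy at B3LYP-D3(BJ)/def2-SVP in the gas phase is 9.9 kcal/mol above the minimum at the reactant end of the path, with C8-N9 at 1.63 Å (bond order 0.83), C8-O1 at 2.55 Å (0.02). The blind forecast that the path would run in one stage holds: the path runs in one stage.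

That leaves your question about the height. The calculation finds a barrier in electronic energy above the minimum at the reactant end of the path at B3LYP-D3(BJ)/def2-SVP in the gas phase that comes to 51.8 kcal/mol. A second level on the same geometry yields a barrier in electronic energy above the minimum at the reactant end of the path at ωB97M-V/def2-TZVP//B3LYP-D3(BJ)/def2-SVP in the gas phase that comes to 60.5 kcal/mol. As for the height, the blind forecast of 48.0 kcal/mol for the barrier in electronic energy above the minimum at the reactant end of the path at B3LYP-D3(BJ)/def2-SVP in the gas phase came out 3.8 kcal/mol too low.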